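`C[C:2](=O)[O:1]/[C:4](C)=[N:9]/c1cccc(C#N)c1>>C[C:2](=O)[N:9](c1cccc(C#N)c1)[C:4](C)=[O:1]`

`COC/[N:9]=[C:4](\C)[O:1][C:2](C)=O>>COC[N:9]([C:4](C)=[O:1])[C:2](C)=O`

The pair shown is made of two reactions of a single class: from left to right as drawn, a Mumm rearrangement each time.

One group is swapped between the two structures: the substituent on N9, a substituted aromatic ring in the 3-cyanophenyl member and an open chain in the methoxymethyl member.

The left-hand side of each reaction is a single molecule. N9 is double-bonded to C4, C4 carries a methyl group and O1, and O1 carries an acetyl group whose carbonyl carbon is C2. The right-hand side is again a single molecule with the same atoms, but N9 now carries three carbon substituents: C2, C4 and the swapped group. Both C2 and C4 are acetyl carbons on that nitrogen.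

In both members the right-hand side has the new bond N9-C2, and O1-C2 is lost. Between the two sides, C4-O1 rises to a double bond and C4-N9 drops to a single bond, leaving O1 as the carbonyl oxygen on C4.

The swapped group is bonded directly to N9 on both sides of each reaction, so it sits on an atom whose bonds change. In the 3-cyanophenyl member a ring carbon is attached to N9, and the cyano group stands further off, on the ring position meta to that carbon. In the methoxymethyl member a methylene carbon is attached to N9, and the ether oxygen and its methyl group stand further off along the chain.

Reaction energies are ranked with their signs, the more negative being the lower, and not ranked at 1.0 kcal/mol or less apart; what is compared throughout is the electronic reaction energy in the gas phase; right-hand side less left-hand side, taken between the reactant and the product, each at its lowest located minimum: that is either member's reaction energy; reactants and products keep the structures optimised at B3LYP-D3(BJ)/def2-SVP, at whichever level their energy is computed.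

The reaction energies at B3LYP-D3(BJ)/def2-SVP are -13.2 kcal/mol (the 3-cyanophenyl member) and -20.4 kcal/mol (the methoxymethyl member), so that the methoxymethyl member lies 7.2 kcal/mol lower.

The 3-cyanophenyl member's reaction energy at B3LYP-D3(BJ)/def2-TZVP amounts to -10.9 kcal/mol, the methoxymethyl member's to -17.9 kcal/mol: the methoxymethyl member is lower in reaction energy by 7.0 kcal/mol.

Subtracting the 3-cyanophenyl member's reaction energy from the methoxymethyl member's gives the energy of a formal exchange: the methoxymethyl member's reaction forwards, the 3-cyanophenyl member's backwards.

Putting B3LYP-D3(BJ)/def2-TZVP in place of B3LYP-D3(BJ)/def2-SVP shifts the 3-cyanophenyl member's reaction energy by +2.3 kcal/mol and the methoxymethyl member's by +2.5 kcal/mol; the difference between the two changes by 0.2 kcal/mol, from -7.2 kcal/mol to -7.0 kcal/mol.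

Within the class (136 counted pairs from 109 reactions), 0.4 kcal/mol is the median size of a difference's change, 1.8 kcal/mol that of a reaction energy's shift; in eight pairs out of ten the change is 0.9 kcal/mol or less; 96 pairs can be ranked at B3LYP-D3(BJ)/def2-SVP, and at B3LYP-D3(BJ)/def2-TZVP the ranking is unchanged in 92, reversed in none and lost, as too close, in 4; this pair was itself counted.

If a further pair from the class is to be judged, take the difference as it stands at B3LYP-D3(BJ)/def2-SVP and use that value at B3LYP-D3(BJ)/def2-TZVP: eight pairs out of ten stay within 0.9 kcal/mol; the ranking is kept in 92 of 96 ranked pairs; single reaction energies are shifted at least twice as much, 1.8 kcal/mol against 0.4 kcal/mol in the median; what is measured is the change of level, not the error of either level.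

This pair's own difference changes by 0.2 kcal/mol between the two settings, within the rule's 0.9 kcal/mol; the ranking is the same both times: the methoxymethyl member lies lower at B3LYP-D3(BJ)/def2-SVP and at B3LYP-D3(BJ)/def2-TZVP.

How often such an estimate holds was counted on some computed cases of the class; for further cases it may hold less often.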